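`C/[C:5](O)=[CH:2]/[C:3](C)=[CH:7]/N`

Which bonds have to be made and broken among C5, C2, C3 and C7 in `C/[C:5](O)=[CH:2]/[C:3](C)=[CH:7]/N>>C[C:5]1(O)[CH:2]=[C:3](C)[CH:7]1N`? The steps of one class all share one pattern of changing bonds between the same elements; in this step a carbon-carbon bond forms, a carbon-carbon single bond becomes a double bond and two carbon-carbon double bonds become single bonds; the members are steps that start from one molecule, taken from a public data set and computed anew. The class takes in which changing bonds share an atom and leaves out all else in a structure; in size the members go up to 10 non-hydrogen atoms.

What is the starting molecule? It is an open-chain diene with no ring. C5-C2 and C3-C7 are its two double bonds, and the single bond C3-C2 joins them, with C5 and C7 at the ends of the four-carbon stretch.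

What sits on these four atoms? C5 carries a methyl group and a hydroxyl group, and that end of the chain is an enol. C2 carries one hydrogen. C3 carries a methyl group. C7 carries one hydrogen and an amino group, and that end is an enamine.

Where do the changes fall? The one new bond is C5-C7, which forms between the two ends of the stretch. C5-C2 drops to a single bond, C3-C7 drops to a single bond, and C3-C2 rises to a double bond.

What is new in the product? It is a cyclobutene, a four-membered carbon ring. C5 is now a saturated ring carbon bearing the methyl and hydroxyl groups, and C7 is a saturated ring carbon bearing the amino group and one hydrogen.

Gas phase, electronic energies, barriers from the minimum at the reactant end of the path; the geometries come from B3LYP-D3(BJ)/def2-SVP. The barrier of this step: 45.2 kcal/mol at B3LYP/def2-SVP; 44.4 kcal/mol at B3LYP-D3(BJ)/def2-SVP; the move, -0.8 kcal/mol. In its class, 388 steps computed alike, the same change comes to -0.5 kcal/mol in the median and to between -1.2 kcal/mol and +0.1 kcal/mol in eight of ten: this step lies inside that span. The class's median move is small, -0.5 kcal/mol, so it is the allowance that counts; take the barrier at B3LYP/def2-SVP of a next step computed alike and add the median of its class; the barrier at B3LYP-D3(BJ)/def2-SVP should lie within 0.7 kcal/mol of that: it held in eight of ten or more of these steps. If nothing is added, this step's barrier at B3LYP/def2-SVP is 0.8 kcal/mol off the one at B3LYP-D3(BJ)/def2-SVP; the class's median added gives a sum of 44.7 kcal/mol, 0.3 kcal/mol away: within the allowance. The 388 steps counted include this step.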